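I look at the drawing before anything else: `CC[CH:3]=[N+:6]=[N-:8].CN(C)C(=O)C[C:2]#[CH:5]>>CC[C@H:3]1[N:6]=[N:8][C:2](CC(=O)N(C)C)=[CH:5]1`. C3 carries an ethyl group and one hydrogen, and it is bonded to N6. N6 is bonded to N8, the end of the chain. C2 carries a methylene, and that methylene carries the dimethylamide group. C5 carries one hydrogen and is triple-bonded to C2.

The step drawn here, read from left to right, is a 1,3-dipolar cycloaddition of a diazo compound to an alkyne.

Two bonds form, C3-C5 and N8-C2. The product holds a ring of five atoms. C3-N6 drops to a single bond. In the product N6 and N8 share a double bond, and so do C2 and C5.

How high should the barrier be? The forecaster reasoned that the ethyl group would make the diazo partner a nucleophilic dipole. It judged the amide a weak and remote acceptor. It concluded that the alkyne would be essentially unactivated. It expected an ordinary orbital gap. It pictured a transition state bending both linear units. It expected a barrier typical of a thermal cycloaddition onto a plain alkyne. For the overall energy, the forecaster reasoned that two pi bonds would be traded for two sigma bonds. It expected that trade to release energy. It thought an alkyne would release more than an alkene.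

Now I need an energy. The level is ωB97M-V/def2-TZVP//B3LYP-D3(BJ)/def2-SVP in the gas phase, the energies are given in electronic energy and a barrier is counted from the separated molecules, unless something else is named. The calculation gives a barrier of 13.8 kcal/mol at ωB97M-V/def2-TZVP//B3LYP-D3(BJ)/def2-SVP in the gas phase, in electronic energy, above the separated molecules. The blind forecast of 15.0 kcal/mol for the barrier in electronic energy above the separated molecules at ωB97M-V/def2-TZVP//B3LYP-D3(BJ)/def2-SVP in the gas phase proved 1.2 kcal/mol too high, which counts as a hit.

Next I ask where the count starts. The two partners can meet in a complex, and that is a zero of its own. From there I have a barrier of 17.6 kcal/mol at ωB97M-V/def2-TZVP//B3LYP-D3(BJ)/def2-SVP in the gas phase, in electronic energy, above the complex of the two partners. Counted from the complex of the two partners the barrier in electronic energy at B3LYP-D3(BJ)/def2-SVP in the gas phase is 5.3 kcal/mol higher than counted from the separated molecules. The depth of the complex is no sharp number here: in a double-zeta basis close partners borrow each other's basis functions, and that lowers both the complex and the transition state by a few kcal/mol against the separated molecules.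

That settles the zero. Now I hold the structures still and change the method. With the saddle point and the minima on both sides kept as optimised at B3LYP-D3(BJ)/def2-SVP, the barrier in electronic energy above the separated molecules in the gas phase comes to 10.3 kcal/mol at B3LYP-D3(BJ)/def2-SVP, 11.7 kcal/mol at PBE0-D3(BJ)/def2-TZVP, 14.3 kcal/mol at ωB97X-D/6-311+G(d,p), 15.8 kcal/mol at ωB97X-D/def2-TZVP and 13.8 kcal/mol at ωB97M-V/def2-TZVP. I take the shifts one at a time. Going from B3LYP-D3(BJ)/def2-SVP to PBE0-D3(BJ)/def2-TZVP//B3LYP-D3(BJ)/def2-SVP, in electronic energy in the gas phase, raises the barrier, counted from the separated molecules, by 1.4 kcal/mol. Next, going from B3LYP-D3(BJ)/def2-SVP to ωB97X-D/6-311+G(d,p)//B3LYP-D3(BJ)/def2-SVP, in electronic energy in the gas phase, raises the barrier, counted from the separated molecules, by 4.0 kcal/mol. Last of the three, going from B3LYP-D3(BJ)/def2-SVP to ωB97X-D/def2-TZVP//B3LYP-D3(BJ)/def2-SVP, in electronic energy in the gas phase, raises the barrier, counted from the separated molecules, by 5.5 kcal/mol.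

Where does the step lead? The path closes on a reaction energy of -53.8 kcal/mol at B3LYP-D3(BJ)/def2-SVP in the gas phase, in electronic energy, between the minima at the two ends of the path. I also have a reaction energy of -56.8 kcal/mol at ωB97M-V/def2-TZVP//B3LYP-D3(BJ)/def2-SVP in the gas phase, in electronic energy, between the minima at the two ends of the path. I commit to a reaction energy of -60.5 kcal/mol at ωB97M-V/def2-TZVP//B3LYP-D3(BJ)/def2-SVP in the gas phase, in electronic energy, between the separate, relaxed molecules of the two sides. The blind forecast of -50.0 kcal/mol for the reaction energy in electronic energy between the separate, relaxed molecules of the two sides at ωB97M-V/def2-TZVP//B3LYP-D3(BJ)/def2-SVP in the gas phase proved 10.5 kcal/mol too high.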